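`COC[SiH2:6][N:1](C)[C:9](C)=[O:7]`

I start at silicon. Si6 carries two hydrogens and a methoxymethyl group, and it is bonded to N1. N1 also carries a methyl group and the carbonyl carbon C9. C9 carries a methyl group and a double bond to O7.

I write out the step: `COC[SiH2:6][N:1](C)[C:9](C)=[O:7]>>COC[SiH2:6][O:7]/[C:9](C)=[N:1]/C`.

As drawn, from left to right, this step is a 1,3-shift of a silyl group from nitrogen to oxygen.

Si6-O7 forms and Si6-N1 breaks. C9-O7 drops to a single bond, and N1-C9 rises to a double bond.

How high is the climb? I take the forecaster's reasoning from the structures. The forecaster pictured silicon passing through a pentacoordinate arrangement. It reasoned that silicon should tolerate that arrangement well. It argued that the silicon-nitrogen bond would have to break while the silicon-oxygen bond was only partly formed, and that this would set the height of the climb.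

And where should the product lie? The forecaster thought a silicon-oxygen bond stronger than a silicon-nitrogen bond. It reasoned that this should pull toward the product. It also reasoned that the stabilisation of the amide would be lost. It thought a carbon-oxygen double bond stronger than a carbon-nitrogen double bond. The forecaster concluded that the reaction should run slightly downhill.

Now I need a convention for the count: unless something else is named, barriers are counted from the reactant at its lowest located minimum and given in electronic energy, in the gas phase, at ωB97M-V/def2-TZVP//B3LYP-D3(BJ)/def2-SVP.

The calculation gives a 14.0 kcal/mol barrier at ωB97M-V/def2-TZVP//B3LYP-D3(BJ)/def2-SVP in the gas phase, in electronic energy, above the reactant at its lowest located minimum.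

The blind forecast of 30.0 kcal/mol for the barrier in electronic energy above the reactant at its lowest located minimum at ωB97M-V/def2-TZVP//B3LYP-D3(BJ)/def2-SVP in the gas phase lies 16.0 kcal/mol over the calculated value.

I go on to the other kinds of energy. Zero-point energy is the vibrational energy that a molecule keeps even at absolute zero. With it included, the climb comes to a 13.5 kcal/mol barrier at ωB97M-V/def2-TZVP//B3LYP-D3(BJ)/def2-SVP in the gas phase, in electronic energy with zero-point energy, above the reactant at its lowest located minimum. Enthalpy comes next, with a 13.1 kcal/mol barrier at ωB97M-V/def2-TZVP//B3LYP-D3(BJ)/def2-SVP in the gas phase, in enthalpy, above the reactant at its lowest located minimum. For free energy I write down a 14.2 kcal/mol barrier at ωB97M-V/def2-TZVP//B3LYP-D3(BJ)/def2-SVP in the gas phase, in free energy (harmonic, 1 atm), above the reactant at its lowest located minimum. Treating the low modes after Grimme gives a 13.9 kcal/mol barrier at ωB97M-V/def2-TZVP//B3LYP-D3(BJ)/def2-SVP in the gas phase, in free energy (low modes after Grimme, 1 atm), above the reactant at its lowest located minimum. The standard state is my last change: the harmonic treatment gives a 14.2 kcal/mol barrier at ωB97M-V/def2-TZVP//B3LYP-D3(BJ)/def2-SVP in the gas phase, in free energy (harmonic, 1 M), above the reactant at its lowest located minimum, and the Grimme treatment gives a 13.9 kcal/mol barrier at ωB97M-V/def2-TZVP//B3LYP-D3(BJ)/def2-SVP in the gas phase, in free energy (low modes after Grimme, 1 M), above the reactant at its lowest located minimum.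

Where does the count start? The minimum at the reactant end of the path is a starting point of its own. Counted from there, the climb is a 9.4 kcal/mol barrier at ωB97M-V/def2-TZVP//B3LYP-D3(BJ)/def2-SVP in the gas phase, in electronic energy, above the minimum at the reactant end of the path.

Now I follow the step to its end, `C/N=C(\C)O[SiH2]COC`.

The path shows a reaction energy of 3.0 kcal/mol at B3LYP-D3(BJ)/def2-SVP in the gas phase, in electronic energy, between the minima at the two ends of the path.

I also note a reaction energy of 1.2 kcal/mol at ωB97M-V/def2-TZVP//B3LYP-D3(BJ)/def2-SVP in the gas phase, in electronic energy, between the minima at the two ends of the path.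

The step has a reaction energy of 5.8 kcal/mol at ωB97M-V/def2-TZVP//B3LYP-D3(BJ)/def2-SVP in the gas phase, in electronic energy, between the reactant and the product, each at its lowest located minimum.

The blind forecast of -3.0 kcal/mol for the reaction energy in electronic energy between the reactant and the product, each at its lowest located minimum at ωB97M-V/def2-TZVP//B3LYP-D3(BJ)/def2-SVP in the gas phase lies 8.8 kcal/mol under the calculated value.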